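`N#C[C:11]1=[C:6](C#N)[C@H:8]2[CH2:2][CH2:10][C@@H:7]1[CH:5]=[C:4]2Cl`

Two cyano groups and one chlorine stand one bond away from the reacting carbons C8 and C7 in `N#C[C:11]1=[C:6](C#N)[C@H:8]2[CH2:2][CH2:10][C@@H:7]1[CH:5]=[C:4]2Cl>>N#C[c:11]1[c:6](C#N)[cH:8][c:4](Cl)[cH:5][cH:7]1.[CH2:2]=[CH2:10]`. The step drawn here, read from left to right, is a retro-Diels-Alder loss of an alkene from a bicyclooctadiene to an arene. The reactant is a bicyclic molecule with C8 and C7 as its two bridgeheads, each carrying one hydrogen. Three bridges link them: C6 and C11, joined by a double bond and each bearing a cyano group; C4 and C5, joined by a double bond, with chlorine on C4 and hydrogen on C5; and the two methylene carbons C2 and C10. C8 is bonded to C6, C4 and C2, and C7 to C11, C5 and C10. Two bonds break, C8-C2 and C7-C10, each a single bond between a bridgehead and a methylene carbon. The two methylene carbons leave as ethylene, in which C10-C2 rises to a double bond. The other six carbons of the skeleton make up the benzene ring of the arene, in which C8-C6, C8-C4, C11-C7 and C7-C5 gain double-bond character. C6-C11 and C5-C4, double as drawn in the reactant, become ring bonds of that arene. The geometries are those optimised in the gas phase, and a solvent model enters by single-point energies on them; the level is B3LYP-D3(BJ)/def2-SVP throughout, and the kind of energy is electronic; a barrier is counted from the reactant at its lowest located minimum. This step's barrier stands at 30.9 kcal/mol in the gas phase and at 30.0 kcal/mol in a conductor-like polarizable continuum model of acetonitrile: a change of -0.9 kcal/mol. In the class as counted, 158 steps, the median shift of the barrier is -0.7 kcal/mol; eight of ten lie between -1.2 kcal/mol and -0.1 kcal/mol; this step, itself counted, lies within that span. Where a further step of this class comes in, take 0.7 kcal/mol off the value in the gas phase, and the result estimates that step's barrier in the conductor-like model of acetonitrile; that estimate has a margin of 0.6 kcal/mol, the span's greatest distance from the median; such a margin leaves the continuum model's own error aside; with 0.6 kcal/mol of margin on 0.7 kcal/mol, eight cases of ten share the sign of the shift, while its size runs from -1.2 kcal/mol to -0.1 kcal/mol. Worked through for this step, 30.9 kcal/mol less 0.7 kcal/mol equals 30.2 kcal/mol; the calculation in the conductor-like model of acetonitrile gives 30.0 kcal/mol; the gap, 0.2 kcal/mol, lies inside the margin; had nothing been taken off, 0.9 kcal/mol would lie between the two.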